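The step as drawn is `COC(=O)[C:10]1=[C:1](c2cc(F)cc(F)c2)[O:3][C:7](=[O:6])[C:5]1=[O:4]>>COC(=O)[C:10]([C:1](c1cc(F)cc(F)c1)=[O:3])=[C:5]=[O:4].[C-:7]#[O+:6]`. As drawn, from left to right, this step is a loss of carbon monoxide from a furan-2,3-dione to an alpha-oxoketene. C10 bears a methyl ester group, and C1 bears a phenyl ring with a fluorine atom on each meta position. The reactant's central ring has five members: C10, C1, O3, C7 and C5. C10-C1 is the one carbon-carbon double bond of this ring, and the ring oxygen O3 is bonded to C1 and C7. C7 carries the exocyclic oxygen O6 and is the carbonyl carbon of a cyclic ester. C5 carries O4 as a ketone carbonyl and stands between C7 and C10. Two bonds break, O3-C7 and C7-C5, and both of them end at C7. C7 and O6 leave as carbon monoxide, drawn with a triple bond between them, a formal negative charge on C7 and a formal positive charge on O6. The five-membered ring is gone from the drawing of the organic product, an open chain in which C10 is bonded to C1 and C5. O3-C1 rises to a double bond, and C1 becomes the carbonyl carbon of an aryl ketone. C10-C1 drops to a single bond. C5-C10 rises to a double bond. C5 is drawn with two double bonds, one to C10 and one to O4, as the central carbon of the ketene unit.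

Every barrier here is an electronic energy at B3LYP-D3(BJ)/def2-SVP; a barrier is counted from the reactant at its lowest located minimum; the structures are the gas-phase ones throughout, and a solvent model is laid on them in single-point calculations. This step's barrier is 30.2 kcal/mol in the gas phase and 31.9 kcal/mol in a conductor-like polarizable continuum model of acetonitrile, a shift of +1.7 kcal/mol with the change of medium. Among the steps counted for the class, 368 in all, the median of the shifts is +3.1 kcal/mol, and +1.8 kcal/mol to +3.7 kcal/mol is the span of eight in ten; this step is one of the counted; it lies below that span. For a further step that belongs to this class, to get the barrier in the conductor-like model of acetonitrile, add 3.1 kcal/mol to the one in the gas phase; the margin on that is 1.3 kcal/mol, the span's greatest distance from the median; such a margin leaves the continuum model's own error aside. Worked through for this step, 30.2 kcal/mol plus 3.1 kcal/mol equals 33.3 kcal/mol, beside 31.9 kcal/mol computed in the conductor-like model of acetonitrile; the two lie 1.4 kcal/mol apart, outside the margin; without the 3.1 kcal/mol of the rule the gap is 1.7 kcal/mol.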